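`COC(=O)Cc1ccc(-[c:4]2[n:8][s:5][c:9](=O)[o:1]2)s1`

The starting molecule holds a five-membered ring with one oxygen, one sulfur, one nitrogen and two carbons. C4 carries a thiophene ring and is bonded to N8 and O1 within the heterocycle. N8 is bonded to S5, S5 to C9, and C9 to O1. C9 also bears a carbonyl oxygen and has no other substituent. The thiophene ring has a second substituent on its other carbon next to sulfur: a methylene group bearing a methyl ester. None of the ester atoms carries a label.

The reaction as drawn is `COC(=O)Cc1ccc(-[c:4]2[n:8][s:5][c:9](=O)[o:1]2)s1>>COC(=O)Cc1ccc([C:4]#[N+:8][S-:5])s1.O=[C:9]=[O:1]`. As drawn, from left to right, this step is a loss of carbon dioxide from a 1,3,4-oxathiazol-2-one to a nitrile sulfide.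

Two bonds of the ring break, C4-O1 and S5-C9. C9 departs with O1 and the carbonyl oxygen, and these three atoms make up carbon dioxide, `O=[C:9]=[O:1]`. C4, N8 and S5 stay on the thiophene ring in `COC(=O)Cc1ccc([C:4]#[N+:8][S-:5])s1`. There C4-N8 is drawn as a triple bond, N8 bears a positive formal charge and S5 a negative one. In carbon dioxide, C9-O1 is drawn as a double bond.

Barriers are counted from the minimum at the reactant end of the path; unless something else is named they are given in electronic energy, in the gas phase, at B3LYP-D3(BJ)/def2-SVP. Throughout, by bond order is meant the Wiberg bond order in the IAO basis.

The atoms to watch are C4 and O1, S5 and C9, the ends of the two breaking bonds. In the calculation, at 4% of the stretch of the path in which the bonds change the electronic energy at B3LYP-D3(BJ)/def2-SVP in the gas phase is 8.8 kcal/mol above the minimum at the reactant end of the path, with C4-O1 at 1.49 Å (bond order 0.92), S5-C9 at 1.86 Å (0.96).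

Where on the path does the transition state lie? The transition state lies at 48% of the stretch of the path in which the bonds change.

How high does it stand? The calculation gives the step a barrier in electronic energy above the minimum at the reactant end of the path at B3LYP-D3(BJ)/def2-SVP in the gas phase that comes to 33.0 kcal/mol. Beside it stands a barrier in electronic energy above the minimum at the reactant end of the path at ωB97M-V/def2-TZVP//B3LYP-D3(BJ)/def2-SVP in the gas phase that comes to 40.8 kcal/mol.

How far have the bond changes come at that saddle point? Judged by how far the bond changes have come at the transition state, 61% on average (under 40% early, over 60% late), the transition state is late; the per cent of the stretch says where it lies on the way, which is another measure.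

Which of the two breaking bonds has come further there? At the transition state, C4-O1 is further along than S5-C9.

Do C4-O1 and S5-C9 break together or one after the other? Along the path S5-C9 lags behind C4-O1. C4-O1 reaches half of its change at 31% of the stretch of the path in which the bonds change, and S5-C9 reaches half of its change at 49% of that stretch.

The next look goes to C4-O1 and S5-C9 once more. In the computed path, at 73% of the stretch of the path in which the bonds change the electronic energy at B3LYP-D3(BJ)/def2-SVP in the gas phase is 27.0 kcal/mol above the minimum at the reactant end of the path, with C4-O1 at 2.31 Å (bond order 0.07), S5-C9 at 2.43 Å (0.27).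

At 73% of that stretch the path is not yet at its end: the energy there lies 19.5 kcal/mol above the minimum at the product end of the path. The step as a whole comes with a 7.5 kcal/mol reaction energy in electronic energy between the minima at the two ends of the path at B3LYP-D3(BJ)/def2-SVP in the gas phase. With the geometries unchanged, a better level, ωB97M-V/def2-TZVP, gives this step a reaction energy of +17.3 kcal/mol.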